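At the reactant end of the path, before any bond has started to change, the labelled atoms are those of this reaction: `Fc1cccc([C:6]#[N+:9][O-:1])c1.COC(=O)[C:7]#[C:5]C(F)(F)F>>COC(=O)[c:7]1[c:6](-c2cccc(F)c2)[n:9][o:1][c:5]1C(F)(F)F`.

As drawn, from left to right, this step is a 1,3-dipolar cycloaddition of a nitrile oxide to an alkyne.

What is each molecule? On the left stands `[O-:1][N+:9]#[C:6]c1cccc(F)c1`, the nitrile oxide. Its reacting atoms form a chain: C6 is triply bonded to N9, and N9 is singly bonded to O1. As drawn, N9 carries a formal positive charge and O1 a formal negative one. The other molecule is `COC(=O)[C:7]#[C:5]C(F)(F)F`, the alkyne, with C7 and C5 joined by a triple bond. On the right stands `COC(=O)c1c(-c2cccc(F)c2)noc1C(F)(F)F`, which is drawn with no formal charges.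

What sits at the reacting atoms? C6 carries a phenyl ring with a fluorine meta to the point of attachment. C7 carries the carbonyl carbon of a methyl ester group. C5 carries a trifluoromethyl group. N9 and O1 carry no further group, and neither alkyne carbon has a hydrogen.

Which bonds form? There are two. C6-C7 forms, joining the carbon of the nitrile oxide to the alkyne carbon that bears the ester group. O1-C5 forms, joining the oxygen to the alkyne carbon that bears the trifluoromethyl group. No bond between the labelled atoms breaks as drawn.

What becomes of the bonds already present? C6-N9 is drawn triple in the nitrile oxide, and C7-C5 is drawn triple in the alkyne. In the product, both are bonds of the ring. N9-O1 is drawn single on both sides of the arrow.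

What does the product look like around its ring? It holds a ring of five atoms, running O1, N9, C6, C7, C5 and back to O1. The fluorophenyl ring stands on C6, the ester group on C7 and the trifluoromethyl group on C5. C7 lies between C6 and C5, so the ester group has the other two groups on the neighbouring ring atoms.

What lies between the two ends? At the saddle point, the reacting atoms form a ring of five atoms. How far have the two forming bonds come there, and where does this step stand among its like?

Counted from the complex of the two partners, the energies are electronic, at B3LYP-D3(BJ)/def2-SVP in the gas phase; how far a bond has come is measured by the share made of its change in Wiberg bond order from end to end of the path. 13.2 kcal/mol is the barrier, -73.7 kcal/mol the reaction energy. At the saddle point C6-C7 measures 2.28 Å (bond order 0.23) and O1-C5 measures 2.14 Å (bond order 0.25). At the saddle point the two forming bonds have come 20% of their way on the mean; its class, 118 steps computed alike, has a median of 18%, with eight of ten from 16% to 20%: this step lies at the upper edge of that span, within a point of its end. Halved at the median of their reaction energies, -76.2 kcal/mol, these steps show a median of 17% at the saddle points of the more downhill half and of 19% in the other half: in this class the bonds have come less far at the saddle points of the more downhill steps; this step is of the less downhill half. Taken class by class, 87 classes computed alike: the classes' saddle points lie at a median of 27% in the third with the most downhill median reaction energies (-107.9 kcal/mol to -31.5 kcal/mol), 39% in the middle third, 51% in the third at the uphill end (-9.5 kcal/mol to +39.7 kcal/mol); this step's class, at -76.2 kcal/mol, belongs to the first third; for related steps textbooks know this direction, the more downhill the earlier the saddle point, as the Hammond postulate. On a next step of this step's class allow for 2 points to either side of the class's median: eight of ten or more of its steps lie within that; less far the more downhill that next step is.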